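What do the structures as drawn actually commit anyone to? Here is the step: `CC[C@@H:1]([CH2:9]CC#N)[N+:3](C)(C)[O-:6]>>CC/[CH:1]=[CH:9]/CC#N.C[N:3](C)[OH:6]`. On the left, C1 carries an ethyl group and is joined to N3 and to C9. N3 carries two methyl groups and O6, with a formal positive charge on N3 and a formal negative charge on O6. C9 stands next to C1 and carries a cyanomethyl group along with H9. On the right, the former H9 is bonded to O6, and N3 and O6 have left the carbon chain. So H9-O6 forms, H9-C9 and C1-N3 break, and C9-C1 rises to a double bond. The step drawn here, read from left to right, is a Cope elimination.

What has to be known beyond the bonds that change? Any energy needs structures to stand on, so which structures are they? The saddle point and the minima on both sides were optimised at B3LYP-D3(BJ)/def2-SVP in the gas phase. Each further level here is a single point on those same geometries. Three questions stay open. How high is the barrier at the level of the geometry? What does each further level give for that barrier? How far from the number at the level of the geometry does each one stand?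

Unless something else is named, an energy here is an electronic energy at B3LYP-D3(BJ)/def2-SVP in the gas phase and a barrier is counted from the reactant at its lowest located minimum. The optimised geometries give the step a 17.7 kcal/mol barrier in electronic energy above the reactant at its lowest located minimum at B3LYP-D3(BJ)/def2-SVP in the gas phase. Is that number safe to quote alone? What does a change of basis set give? On those same geometries there stands a 20.8 kcal/mol barrier in electronic energy above the reactant at its lowest located minimum at B3LYP-D3(BJ)/def2-TZVP//B3LYP-D3(BJ)/def2-SVP in the gas phase. And a change of functional at the original basis set? The same geometries carry an 18.9 kcal/mol barrier in electronic energy above the reactant at its lowest located minimum at PBE0-D3(BJ)/def2-SVP//B3LYP-D3(BJ)/def2-SVP in the gas phase. Next on those geometries comes a 21.9 kcal/mol barrier in electronic energy above the reactant at its lowest located minimum at ωB97X-D/def2-SVP//B3LYP-D3(BJ)/def2-SVP in the gas phase. The remaining functional comes with two basis sets of its own. The calculation gives a 27.4 kcal/mol barrier in electronic energy above the reactant at its lowest located minimum at M06-2X/6-31G(d)//B3LYP-D3(BJ)/def2-SVP in the gas phase. With the other basis set comes a 27.6 kcal/mol barrier in electronic energy above the reactant at its lowest located minimum at M06-2X/6-311+G(d,p)//B3LYP-D3(BJ)/def2-SVP in the gas phase.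

Does the far end of the step depend on the level as well? The step has a reaction energy of 6.9 kcal/mol in electronic energy between the separate, relaxed molecules of the two sides at B3LYP-D3(BJ)/def2-SVP in the gas phase. Taking the levels in the same order, the same geometries bring a reaction energy of 4.2 kcal/mol in electronic energy between the separate, relaxed molecules of the two sides at B3LYP-D3(BJ)/def2-TZVP//B3LYP-D3(BJ)/def2-SVP in the gas phase and a reaction energy of 10.5 kcal/mol in electronic energy between the separate, relaxed molecules of the two sides at PBE0-D3(BJ)/def2-SVP//B3LYP-D3(BJ)/def2-SVP in the gas phase. Then come a reaction energy of 8.9 kcal/mol in electronic energy between the separate, relaxed molecules of the two sides at ωB97X-D/def2-SVP//B3LYP-D3(BJ)/def2-SVP in the gas phase and a reaction energy of 12.3 kcal/mol in electronic energy between the separate, relaxed molecules of the two sides at M06-2X/6-31G(d)//B3LYP-D3(BJ)/def2-SVP in the gas phase. Then comes a reaction energy of 8.7 kcal/mol in electronic energy between the separate, relaxed molecules of the two sides at M06-2X/6-311+G(d,p)//B3LYP-D3(BJ)/def2-SVP in the gas phase.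

Now the barriers once more, each held against the number at the level of the geometry: which way does each further level lie, and by how much? Set against B3LYP-D3(BJ)/def2-SVP, B3LYP-D3(BJ)/def2-TZVP//B3LYP-D3(BJ)/def2-SVP raises the barrier, counted from the reactant at its lowest located minimum, by 3.1 kcal/mol; both barriers are in electronic energy in the gas phase. Then, set against B3LYP-D3(BJ)/def2-SVP, PBE0-D3(BJ)/def2-SVP//B3LYP-D3(BJ)/def2-SVP raises the barrier, counted from the reactant at its lowest located minimum, by 1.2 kcal/mol; both barriers are in electronic energy in the gas phase. What of the next level? Set against B3LYP-D3(BJ)/def2-SVP, ωB97X-D/def2-SVP//B3LYP-D3(BJ)/def2-SVP raises the barrier, counted from the reactant at its lowest located minimum, by 4.2 kcal/mol; both barriers are in electronic energy in the gas phase. Two remain. Set against B3LYP-D3(BJ)/def2-SVP, M06-2X/6-31G(d)//B3LYP-D3(BJ)/def2-SVP raises the barrier, counted from the reactant at its lowest located minimum, by 9.7 kcal/mol; both barriers are in electronic energy in the gas phase. Then, set against B3LYP-D3(BJ)/def2-SVP, M06-2X/6-311+G(d,p)//B3LYP-D3(BJ)/def2-SVP raises the barrier, counted from the reactant at its lowest located minimum, by 9.9 kcal/mol; both barriers are in electronic energy in the gas phase.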